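Two bonds have to be made in `CC/[CH:1]=[N+:8](/C)[O-:3].CO[C:6]#[C:4]C>>CC[C@H:1]1[N:8](C)[O:3][C:4](C)=[C:6]1OC`: C1-C6 forms and O3-C4 forms, each joining one molecule to the other, and no bond is drawn as breaking outright. One molecule is an open-chain nitrone, with a formal positive charge on N8 and a formal negative charge on O3. N8 is double-bonded to C1, singly bonded to O3, and carries a methyl group; C1 carries an ethyl group and one hydrogen. The other molecule is an alkyne with two different ends: C6 carries a methoxy group through its oxygen, and C4 carries a methyl group. C1 and O3 are the two ends of the three-atom unit of the nitrone, with N8 in the middle. The ethyl-bearing carbon meets the methoxy-bearing alkyne carbon, and the oxygen meets the methyl-bearing alkyne carbon. C1-N8 drops to a single bond, which leaves N8 neutral and O3 neutral, and the triple bond C6-C4 becomes a double bond. The product holds a new five-membered ring, in which C1 is a stereocentre.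

For this reaction's class there is a card (a summary in numbers, counted over reactions of one class), made from 57 reactions that we computed ourselves; as drawn, each is a 1,3-dipolar cycloaddition of a nitrone to an alkyne; all of them pair a nitrone with a disubstituted alkyne. All energies here are electronic, at ωB97M-V/def2-TZVP//B3LYP-D3(BJ)/def2-SVP in the gas phase, and a barrier is measured from the separated molecules. Eight of ten barriers of the card lie between 6.5 kcal/mol and 14.5 kcal/mol; the median is 12.0 kcal/mol. The card's test on itself: each member is left out in turn and given the median of the others; the mean absolute error is 2.3 kcal/mol, and 61% of the estimates lie within two kcal/mol. This reaction's own estimate, made without it, is 11.9 kcal/mol. For this reaction the calculation gives a barrier of 14.3 kcal/mol. Against the card's middle eight tenths this barrier lies inside the span. By 2.4 kcal/mol the estimate is too low: a miss about as large as the card's mean error, 2.3 kcal/mol. At the saddle point, in eight of ten of the card's reactions C1-C6 measures between 2.07 Å and 2.28 Å; the card's estimate is 2.20 Å, the calculated length 2.14 Å; in eight of ten of the card's reactions O3-C4 measures between 2.02 Å and 2.32 Å; the card's estimate is 2.12 Å, the calculated length 2.28 Å.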